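The bonds to be made and broken are read off `COC(=O)C[N+:4](=[CH2:1])[O-:9].N#CC[N:7]=[CH2:5]>>COC(=O)C[N:4]1[CH2:1][N:7](CC#N)[CH2:5][O:9]1`: C1-N7 and O9-C5 form, while the double bonds C1-N4 and N7-C5 each drop to a single bond. As drawn, from left to right, this step is a 1,3-dipolar cycloaddition of a nitrone to an imine. The nitrone has a methylene end, C1, doubly bonded to N4. N4 bears the formal positive charge and a methylene group that links it to a methyl ester, and O9, singly bonded to N4, bears the formal negative charge. The imine has a methylene end of its own, C5, doubly bonded to N7, and N7 carries a cyanomethyl group. New in the product is a five-membered ring, running N4, C1, N7, C5, O9. N4 and O9 are neutral in it, C1 stands between two ring nitrogens, and C5 stands between N7 and O9. At the saddle point the reacting atoms form a ring of five atoms, and the transition state is exo. Harmonic frequencies, geometries and energies all come from B3LYP-D3(BJ)/def2-SVP, gas phase; both barriers are heights above the separated molecules; throughout this class two molecules meet at the saddle point. Vibrations keep half a quantum each even at absolute zero: the zero-point energy; its change on the way to the saddle point goes into the barrier. A correction of +1.9 kcal/mol leads from this step's barrier of 5.0 kcal/mol in electronic energy to 6.9 kcal/mol with zero-point energy. Four in five corrections among 65 counted steps of this class fall between +1.6 kcal/mol and +2.2 kcal/mol; the median is +2.0 kcal/mol; the step told here lies inside that range. The class's lesson for a further step: electronic barrier plus 2.0 kcal/mol for the barrier with zero-point energy; a margin of 0.4 kcal/mol covered at least four in five counted steps. Tried on this step: 5.0 kcal/mol and 2.0 kcal/mol add up to 7.0 kcal/mol; the calculation gives 6.9 kcal/mol: 0.1 kcal/mol off, inside the margin.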